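For the step `OC[C:4]#[CH:3].C[S:9][OH:7]>>C[S@:9]([C:4](CO)=[CH2:3])=[O:7]`, how high is the barrier at each level applied to its saddle point, and what is the reaction energy at each?

C3-H7 and C4-S9 have to be made, and O7-H7 has to be broken. The hydrogen H7 leaves O7 and ends on the terminal carbon C3, while the sulfur S9 ends on C4, the alkyne carbon that carries the hydroxymethyl group. C3-C4 is drawn triple on the left and double on the right, and O7-S9 single on the left and double on the right. O7 and the methyl group stay attached to S9 on both sides of the drawing, and C3 ends as a methylene end. The step drawn here, read from left to right, is a syn addition of a sulfenic acid to an alkyne over five centres, giving the vinyl sulfoxide. On the left stand two separate molecules, `C#CCO` and `CSO`; on the right stands one, `C=C(CO)[S@@](C)=O`.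

The saddle point of this step and the minima on both sides were optimised at B3LYP-D3(BJ)/def2-SVP, in gas phase. Every other level in this answer is a single point on those geometries. What is open can be put as questions. How high is the barrier above the two separate molecules? What energy lies between the two sides of the step? How far do these two numbers differ from level to level?

The level is B3LYP-D3(BJ)/def2-SVP in the gas phase, the energies are given in electronic energy and a barrier is counted from the separated molecules, unless something else is named. The calculation gives the step a 3.8 kcal/mol barrier at B3LYP-D3(BJ)/def2-SVP in the gas phase, in electronic energy, above the separated molecules. Between its two sides stands a reaction energy of -31.3 kcal/mol at B3LYP-D3(BJ)/def2-SVP in the gas phase, in electronic energy, between the separate, relaxed molecules of the two sides.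

Now come the single points on the same saddle point and the same minima. For the addition, the first of them gives a 6.8 kcal/mol barrier at B3LYP-D3(BJ)/def2-TZVP//B3LYP-D3(BJ)/def2-SVP in the gas phase, in electronic energy, above the separated molecules. Going from B3LYP-D3(BJ)/def2-SVP to B3LYP-D3(BJ)/def2-TZVP//B3LYP-D3(BJ)/def2-SVP, in electronic energy in the gas phase, raises the barrier, counted from the separated molecules, by 3.0 kcal/mol. The two sides of the step are separated by a reaction energy of -35.7 kcal/mol at B3LYP-D3(BJ)/def2-TZVP//B3LYP-D3(BJ)/def2-SVP in the gas phase, in electronic energy, between the separate, relaxed molecules of the two sides.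

With the next single point, the addition has an 8.7 kcal/mol barrier at M06-2X/6-31G(d)//B3LYP-D3(BJ)/def2-SVP in the gas phase, in electronic energy, above the separated molecules. Going from B3LYP-D3(BJ)/def2-SVP to M06-2X/6-31G(d)//B3LYP-D3(BJ)/def2-SVP, in electronic energy in the gas phase, raises the barrier, counted from the separated molecules, by 4.9 kcal/mol. For the passage to the sulfoxide, the computed value is a reaction energy of -30.7 kcal/mol at M06-2X/6-31G(d)//B3LYP-D3(BJ)/def2-SVP in the gas phase, in electronic energy, between the separate, relaxed molecules of the two sides.

The single point beyond that assigns the addition a 10.4 kcal/mol barrier at M06-2X/def2-TZVP//B3LYP-D3(BJ)/def2-SVP in the gas phase, in electronic energy, above the separated molecules. Going from B3LYP-D3(BJ)/def2-SVP to M06-2X/def2-TZVP//B3LYP-D3(BJ)/def2-SVP, in electronic energy in the gas phase, raises the barrier, counted from the separated molecules, by 6.6 kcal/mol. The two sides are separated by a reaction energy of -31.5 kcal/mol at M06-2X/def2-TZVP//B3LYP-D3(BJ)/def2-SVP in the gas phase, in electronic energy, between the separate, relaxed molecules of the two sides.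

One single point remains, and there the addition has a 10.3 kcal/mol barrier at ωB97M-V/def2-TZVP//B3LYP-D3(BJ)/def2-SVP in the gas phase, in electronic energy, above the separated molecules. Going from B3LYP-D3(BJ)/def2-SVP to ωB97M-V/def2-TZVP//B3LYP-D3(BJ)/def2-SVP, in electronic energy in the gas phase, raises the barrier, counted from the separated molecules, by 6.5 kcal/mol. For the passage to the sulfoxide, the calculation closes with a reaction energy of -34.2 kcal/mol at ωB97M-V/def2-TZVP//B3LYP-D3(BJ)/def2-SVP in the gas phase, in electronic energy, between the separate, relaxed molecules of the two sides.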